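`C[CH:6]([C-:8]=[NH2+:3])[C:4](=O)O`

Student: In this rearrangement the acid group seems to hop from one carbon to its neighbour; how does that look along the path, and how high is the hill?

Tutor: Begin with the bonds that have to be made and broken. C4-C8 forms, and C4-C6 breaks. To see where these atoms sit, write the labelled reactant, `C[CH:6]([C-:8]=[NH2+:3])[C:4](=O)O`. C6 is a carbon that carries a methyl group, one hydrogen, the carboxylic acid carbon C4, and the carbon C8. C8 is drawn with a negative formal charge and a double bond to N3, which is drawn with a positive formal charge and two hydrogens. Now write the product, `C/[CH:6]=[C:8](\[C:4](=O)O)[NH2:3]`. There C4 is attached to C8, N3 is a plain amino group on C8, and both formal charges are gone. In the drawings C8-N3 drops to a single bond, and C8-C6 rises to a double bond. So the acid group moves from C6 to the adjacent C8, and the three carbons C4, C6 and C8 are the ring of three atoms that the reacting atoms form at the transition state.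

That leaves several things open. How long are the two bonds to C4 near the start of the stretch in which the bonds change, and what is the energy there? Where on that stretch does the transition state lie? Which of the two bonds to C4 has come further there? How high is the barrier?

Two conventions come before any value. On energies, barriers are counted from the minimum at the reactant end of the path; unless something else is named they are given in electronic energy, in the gas phase, at B3LYP-D3(BJ)/def2-SVP. On the bonds, bond orders are Wiberg bond orders in the IAO basis and charges are IAO charges.

Now walk along the path and keep your eye on C4 and its two partners. The calculation finds that 3% into the stretch of the path in which the bonds change, the electronic energy at B3LYP-D3(BJ)/def2-SVP in the gas phase stands at 12.0 kcal/mol above the minimum at the reactant end of the path; C4-C8 is 2.09 Å long (bond order 0.10), C4-C6 is 1.55 Å long (0.88).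

Next, look for the top of the hill. According to the calculation, the transition state comes at 45% of the stretch of the path in which the bonds change. Look again at the two distances from C4, one to C8 and one to C6, and at their bond orders. The calculation finds that 45% into the stretch of the path in which the bonds change, the electronic energy at B3LYP-D3(BJ)/def2-SVP in the gas phase stands at 29.1 kcal/mol above the minimum at the reactant end of the path; C4-C8 is 1.69 Å long (bond order 0.63), C4-C6 is 1.73 Å long (0.58).

Which of the two has come further at that point? By the calculated bond orders, C4-C8 is further along than C4-C6 at the transition state. As for the position of the saddle point, judged by how far the bond changes have come, the transition state is central. And does anything interrupt the journey? The calculation indicates that the path has a single stage.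

Finally the height you asked about. For the migration of the acid group the calculation gives a 29.1 kcal/mol barrier in electronic energy above the minimum at the reactant end of the path at B3LYP-D3(BJ)/def2-SVP in the gas phase. On the same geometries the calculation gives a 32.0 kcal/mol barrier in electronic energy above the minimum at the reactant end of the path at ωB97M-V/def2-TZVP//B3LYP-D3(BJ)/def2-SVP in the gas phase.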